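`COC(=O)[c:3]1[n:5][n:11][cH:6][n:8][n:10]1.CCO[C:7]#[CH:4]`

C3-C4 and C6-C7 are the two bonds to be made here, and you can find both ends of each in the reaction as drawn: `COC(=O)[c:3]1[n:5][n:11][cH:6][n:8][n:10]1.CCO[C:7]#[CH:4]>>CCO[C:7]1=[CH:4][C@:3]2(C(=O)OC)[N:5]=[N:11][C@H:6]1[N:8]=[N:10]2`.

As drawn, from left to right, this step is a Diels-Alder reaction of an azine with an alkyne.

Take the left side. The azine is a six-membered ring of four nitrogens and two carbons, running C3, N5, N11, C6, N8, N10 and back to C3. C3 carries a methyl ester group, and C6 carries a hydrogen. The alkyne has its triple bond between C4 and C7, with a hydrogen on C4 and an ethoxy group on C7.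

What does C3-C4 join? The ring carbon with the ester group to the alkyne carbon with the hydrogen. And C6-C7? The ring carbon with the hydrogen to the alkyne carbon with the ethoxy group.

Now the right side, which is a single molecule. C3 and C6 are bridgeheads, linked by three bridges of two atoms each: C4-C7, N5-N11 and N8-N10. C3 has four neighbours: C4, N5, N10 and the carbon of the ester group. C6 has C7, N11, N8 and its hydrogen.

And what has to be broken? No pair of atoms bonded on the left comes apart; the loss is in bond order. C3-N5, C3-N10, N8-C6 and N11-C6 each drop to a single bond. N5-N11 and N10-N8 each rise to a double bond. C4-C7, a triple bond on the left, is a double bond on the right.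

Electronic energies in the gas phase are used throughout; both levels are run on one set of geometries, from B3LYP-D3(BJ)/def2-SVP; a reaction energy is the difference between the separate, relaxed molecules of the two sides.

This step's reaction energy is -49.7 kcal/mol at M06-2X/def2-TZVP and -53.6 kcal/mol at ωB97M-V/def2-TZVP: the reaction energy shifts by -3.9 kcal/mol.

Within the class, over 182 counted steps, the shift has a median of -3.1 kcal/mol, eight of ten from -4.0 kcal/mol to -2.2 kcal/mol; this step is among those counted and lies inside that span.

For a further step in this class, the class's rule gives that step's reaction energy at ωB97M-V/def2-TZVP as the one at M06-2X/def2-TZVP less 3.1 kcal/mol, with a margin of 0.9 kcal/mol, that span's farthest reach from its median; the margin is on the shift between the two levels alone, not on how accurate either level is.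

This step by the rule: -49.7 kcal/mol less 3.1 kcal/mol comes to -52.8 kcal/mol; the value computed at ωB97M-V/def2-TZVP is -53.6 kcal/mol; the two values lie 0.8 kcal/mol apart, inside the margin; the rule aside, 3.9 kcal/mol separates the value at M06-2X/def2-TZVP from the value at ωB97M-V/def2-TZVP.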